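Here is what the forecaster saw: `C/[N:7]=[CH:9]/[C:2](C(F)F)=[N+:1]=[N-:3]>>C[n:7]1[cH:9][c:2](C(F)F)[n:1][n:3]1`. The forecaster's first thought was that the imine nitrogen N7 would swing its lone pair onto the terminal diazo nitrogen N3. As drawn, from left to right, this step is a ring closure of an alpha-diazoimine to a 1,2,3-triazole. Read the drawing with care before going on. C2 carries the difluoromethyl group and the diazo unit, with N1 in the middle of that unit and N3 at its end. C9 joins C2 to N7, and N7 bears the methyl group. The product is a five-membered ring with the methyl group on one nitrogen and the difluoromethyl group on a carbon. N7-N3 is the new bond.

What should the groups do to that closure? The forecaster reasoned that the methyl group would be small and slightly donating, and that it would raise the nucleophilicity of N7. It reasoned that the difluoromethyl group would be electron withdrawing and would make N3 somewhat more electrophilic, while it also expected that group to tie up the electrons needed for the new bond. The forecaster concluded that these effects should roughly cancel.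

What would the climb then cost you? The forecaster argued that the price should come from folding the chain, from beginning to pyramidalize N7 and from bending the diazo group. It expected no net help from the groups.

And the look of the saddle point? The forecaster expected the step to be strongly downhill, since the triazole ring would be gained and the linear diazo unit given up. It concluded from this that the transition state should come early. It expected the new nitrogen-nitrogen bond to be only partly formed at that point, with N7 and N3 still well apart compared with a finished single bond.

Now to the calculation. The level is ωB97M-V/def2-TZVP//B3LYP-D3(BJ)/def2-SVP in the gas phase and the energies are given in electronic energy, unless something else is named; a barrier is counted from the minimum at the reactant end of the path. The path has a single stage. Where do the two ends of that path lie relative to each other? The step comes with a reaction energy in electronic energy between the minima at the two ends of the path at ωB97M-V/def2-TZVP//B3LYP-D3(BJ)/def2-SVP in the gas phase that comes to -28.0 kcal/mol.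

What does the surrounding medium do to the climb? Going from the gas phase to the SMD (solvation model based on density) continuum model of acetonitrile at B3LYP-D3(BJ)/def2-SVP, in electronic energy, moves the barrier, counted from the minimum at the reactant end of the path, by 0.2 kcal/mol, which counts as about the same. Going from the gas phase to the SMD (solvation model based on density) continuum model of toluene at B3LYP-D3(BJ)/def2-SVP, in electronic energy, moves the barrier, counted from the minimum at the reactant end of the path, by 0.5 kcal/mol, which counts as about the same.

Now the height of the climb itself. With the saddle point and the minima on both sides kept as optimised at B3LYP-D3(BJ)/def2-SVP, the barrier in electronic energy above the minimum at the reactant end of the path in the gas phase comes to 6.3 kcal/mol at B3LYP-D3(BJ)/def2-SVP, 9.9 kcal/mol at M06-2X/6-311+G(d,p), 10.6 kcal/mol at M06-2X/def2-TZVP, 7.6 kcal/mol at ωB97X-D/def2-SVP and 8.4 kcal/mol at ωB97M-V/def2-TZVP. The blind forecast of 14.0 kcal/mol for the barrier in electronic energy above the minimum at the reactant end of the path at ωB97M-V/def2-TZVP//B3LYP-D3(BJ)/def2-SVP in the gas phase came out 5.6 kcal/mol too high.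

Turn next to the new bond, at both places on the path. The product end has N7-N3 at 1.35 Å at the product end of the path. The optimised transition state has N7-N3 at 2.32 Å at the transition state. The forecast of 2.10 Å for N7-N3 came out 0.22 Å too short.

Lengths are one measure, and bond orders are another. By bond order is meant the Wiberg bond order in the IAO basis, by charge the IAO charge, at B3LYP-D3(BJ)/def2-SVP. Walk along the atoms of the forming ring and you find N7-N3 with a bond order of 0.29 at the transition state, C9-C2 with a bond order of 1.14 and N7-C9 with a bond order of 1.78. The diazo unit shows N1-N3 with a bond order of 2.23.

What about the charges on the two atoms of the new bond? The calculation sets N7 with a charge of -0.29 e at the reactant end of the path beside N7 with a charge of -0.25 e at the transition state. For the partner atom it sets N3 with a charge of -0.06 e at the reactant end of the path beside N3 with a charge of -0.03 e at the transition state.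

How far along is the new bond at the saddle point? N7-N3 has covered 19% of the way to its product bond order. The blind forecast that the transition state would be early holds: this is an early transition state.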